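Take the reaction as drawn and look at the groups on and next to the reacting atoms: `C/[N:5]=[N+:3](\C)[N-:9]C(=O)C(F)(F)F.C1CC1[C:7]#[CH:1]>>C[N:5]1[N:3](C)[N:9](C(=O)C(F)(F)F)[C:7](C2CC2)=[CH:1]1`. As drawn, from left to right, this step is a 1,3-dipolar cycloaddition of an azimine to an alkyne.

What sits on the three nitrogens of the azimine? N5, at one end of the chain, carries a methyl group, and a double bond joins it to the central nitrogen, N3. You find a second methyl group on N3, along with the formal positive charge. A single bond runs from N3 to N9, the other end of the chain, and N9 has the formal negative charge. Its substituent is a trifluoroacetyl group: N9 is bonded to a carbonyl carbon, and that carbon is bonded to a trifluoromethyl group.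

And the alkyne? You have a triple bond between C1 and C7. C1 is the terminal carbon and bears one hydrogen, while C7 bears a cyclopropyl group.

Which bonds change between the two sides of the drawing? Two bonds form. N5-C1 is a new bond between the methyl-bearing end of the azimine and the terminal carbon of the alkyne. N9-C7 is a new bond between the acylated end of the azimine and the carbon that carries the cyclopropyl group. N5-N3 drops to a single bond, and C1-C7 is a double bond in the product.

What is new in the product? It has a five-membered ring of three nitrogens and two carbons, and the formal charges on N3 and N9 are gone. In that ring, N5 and N3 each bear a methyl group, N9 bears the trifluoroacetyl group, C7 the cyclopropyl group and C1 its hydrogen.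

Electronic energies in the gas phase, barriers from the separated molecules; both levels on geometries from B3LYP-D3(BJ)/def2-SVP. The barrier of this step: 14.4 kcal/mol at B3LYP/def2-SVP; 5.6 kcal/mol at B3LYP-D3(BJ)/def2-SVP; the move, -8.8 kcal/mol. Its class, 255 steps computed alike, has a median of -8.8 kcal/mol for that change, with eight of ten from -10.2 kcal/mol to -7.4 kcal/mol: this step lies inside that span. Add the class's median to a barrier at B3LYP/def2-SVP: in eight of ten or more of these steps the sum lay within 1.4 kcal/mol of the barrier at B3LYP-D3(BJ)/def2-SVP; on a next step of the class allow for as much. On this step itself 14.4 kcal/mol with the median added gives 5.6 kcal/mol, 0.0 kcal/mol from the 5.6 kcal/mol at B3LYP-D3(BJ)/def2-SVP: within that allowance.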